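The forecaster's first thought went to the drawing itself: `C1CC1[NH2+:1][BH3-:3].C[C:9](c1ccoc1)=[O:5]>>C1CC1[NH:1][BH2:3].C[C@@H:9](c1ccoc1)[OH:5]`. The step drawn here, read from left to right, is a transfer of two hydrogens from an amine borane to a carbonyl group. Partner A is `[BH3-:3][NH2+:1]C1CC1`, which bears N1, B3, H3 and H1, and partner B is `C[C:9](=[O:5])c1ccoc1`, which bears O5 and C9. N1 carries the cyclopropyl ring and H1, and it is bonded to B3, which carries H3. C9 is the carbonyl carbon, double-bonded to O5, and it bears a methyl group and a furan ring. H1-O5 and H3-C9 form, H1-N1 and B3-H3 break, and C9-O5 drops to a single bond.

What would somebody holding only these drawings have to settle? A forecaster would need a barrier, two lengths and the look of the transition state. The forecaster reasoned that the furan ring would conjugate with the carbonyl group and slightly stabilise the ketone, so that C9 would be a little less reactive. It reasoned that the cyclopropyl group would be a modest withdrawing substituent on N1, which would leave H1 somewhat more acidic and H3 a bit less hydridic. The forecaster judged that these effects would roughly cancel, and it expected a barrier in the usual range for such transfers. The forecaster argued that moving H3 to C9 would be the more demanding motion, and that H1 would move more readily. It expected B3-H3 to be clearly stretched yet unbroken at the transition state, and it expected H3-C9 to be still long. It concluded that the transition state should be central.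

The height of the climb is the thing to pin down next, and for that the terms must be fixed. Unless something else is named, barriers are counted from the complex of the two partners and given in electronic energy, in the gas phase, at ωB97M-V/def2-TZVP//B3LYP-D3(BJ)/def2-SVP. One figure to have in hand is a barrier of 2.5 kcal/mol at B3LYP-D3(BJ)/def2-SVP in the gas phase, in electronic energy, above the separated molecules. The figure that answers the question is a barrier of 18.4 kcal/mol at ωB97M-V/def2-TZVP//B3LYP-D3(BJ)/def2-SVP in the gas phase, in electronic energy, above the complex of the two partners. The blind forecast of 24.0 kcal/mol for the barrier in electronic energy above the complex of the two partners at ωB97M-V/def2-TZVP//B3LYP-D3(BJ)/def2-SVP in the gas phase came out 5.6 kcal/mol too high. Beyond the saddle point the step ends with a -12.3 kcal/mol reaction energy at ωB97M-V/def2-TZVP//B3LYP-D3(BJ)/def2-SVP in the gas phase, in electronic energy, between the minima at the two ends of the path.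

What does each partner pay to reach the saddle point geometry? The electronic distortion energy of partner B at B3LYP-D3(BJ)/def2-SVP in the gas phase, 18.1 kcal/mol, is smaller than that of partner A, 23.9 kcal/mol. The partners then meet with an electronic interaction energy of -39.4 kcal/mol between the two distorted partners at the transition state at B3LYP-D3(BJ)/def2-SVP in the gas phase.

Now the atoms themselves, beginning with the hydrogen that travels from boron to carbon. On the boron side the path opens with a B3-H3 distance of 1.22 Å at the reactant end of the path. The optimised saddle point has a B3-H3 distance of 1.37 Å at the transition state. The forecast of 1.36 Å for B3-H3 came out 0.01 Å too short, which counts as a hit. On the carbon side the computed structure has an H3-C9 distance of 1.38 Å, on the way to an H3-C9 distance of 1.11 Å at the product end of the path. The blind forecast of 1.45 Å for H3-C9 at the transition state came out 0.07 Å too long, which counts as a hit.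

And the other hydrogen, H1, which has to pass from nitrogen to oxygen? On the nitrogen side the path runs from an H1-N1 distance of 1.03 Å at the reactant end of the path to an H1-N1 distance of 1.17 Å at the transition state. On the oxygen side it runs from an H1-O5 distance of 1.33 Å to an H1-O5 distance of 0.97 Å at the product end of the path.

Distances alone leave open how much of each bond survives, so a measure of bonding is needed. The bond orders are of Wiberg's kind, in the IAO basis and the charges are IAO charges, at B3LYP-D3(BJ)/def2-SVP. Has charge passed from one partner to the other by this point? Partner A has given up 0.26 e of charge at the transition state, and partner B has taken up 0.26 e of charge at the transition state. On partner A the pair to compare is B3 with a charge of -0.36 e at the reactant end of the path and B3 with a charge of -0.16 e at the transition state. On partner B the pair to compare is O5 with a charge of -0.46 e at the reactant end of the path and O5 with a charge of -0.57 e at the transition state.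

How far has each bond come? For the hydrogen bound for carbon, B3-H3 has covered 49% of the way to its product bond order, and H3-C9 has covered 46% of the way to its product bond order. For the hydrogen bound for oxygen, H1-N1 has covered 34% of the way to its product bond order, and H1-O5 has covered 34% of the way to its product bond order. Comparing the two bonds that break, B3-H3 is further along than H1-N1 at the transition state. By these bond orders, the forecaster's guess that H1 would move more readily than H3 does not hold. The heavy atoms need checking too: the saddle point carries a C9-O5 bond order of 1.30 at the transition state and a B3-N1 bond order of 0.92. Across the four changing bonds, on average the four forming and breaking bonds stand at 41% of their change in bond order, and the calculation adds a synchronicity of 0.89 at the transition state. One question about the route remains, and the path has a single stage. What look does the transition state have, then? The blind forecast that the transition state would be central holds: this is a central transition state.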